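I start with the drawing: `C[C:8](C)=[S+:7][O-:5].CS[C:9]#[CH:3]>>CS[C:9]1=[CH:3][O:5][S:7][C:8]1(C)C`. Two methyl groups sit on C8. A methylthio group sits on C9, and C3 carries a hydrogen. Partner A is `C[C:8](C)=[S+:7][O-:5]`, which bears O5, S7 and C8, and partner B is `[CH:3]#[C:9]SC`, which bears C3 and C9. In partner A, the positive sulfur S7 stands between C8 and the negative O5. In partner B, C9 and C3 are the two ends of the triple bond. I pair the ends: C8 meets C9, and O5 meets C3. Two bonds form, C8-C9 and O5-C3. That closes a five-membered ring of C3, C9, C8, S7 and O5. C8-S7 drops to a single bond. C9-C3 is drawn triple on the left and double on the right. The step drawn here, read from left to right, is a 1,3-dipolar cycloaddition of a sulfine (a thiocarbonyl oxide) to an alkyne.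

Now I have my questions. How long are the new bonds at the saddle point? How far has each one come? Which partner gives electrons? How high is the climb, and where does it end?

I take the lengths now. The optimised structure has 2.39 Å for C8-C9 and 1.99 Å for O5-C3 at the transition state. For comparison, the ring carries a C8-C9 distance of 1.53 Å at the product end of the path and an O5-C3 distance of 1.36 Å.

Next I need bond orders. By bond order is meant the Wiberg bond order in the IAO basis, by charge the IAO charge, at B3LYP-D3(BJ)/def2-SVP. C8-C9 has covered 28% of the way to its product bond order at the transition state, and O5-C3 has covered 35% of the way to its product bond order. The bonds already present in the partners stand at C8-S7 with a bond order of 1.34, C9-C3 with a bond order of 2.37 and S7-O5 with a bond order of 1.12. The path runs in one stage, and the saddle point is early.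

I turn to the electrons. Partner A has given up 0.05 e of charge at the transition state, and partner B has taken up 0.05 e of charge at the transition state.

Now the energy. What follows is electronic energy at ωB97X-D/def2-SVP on geometries from B3LYP-D3(BJ)/def2-SVP in the gas phase, with each barrier counted from the complex of the two partners, wherever nothing else is named. The calculation gives a 22.9 kcal/mol barrier in electronic energy above the complex of the two partners at ωB97X-D/def2-SVP//B3LYP-D3(BJ)/def2-SVP in the gas phase.

What does it cost to bend each partner into shape? The 13.5 kcal/mol of electronic energy to distort partner A, the 11.1 kcal/mol of electronic energy to distort partner B and the electronic interaction energy of -13.5 kcal/mol between them add up to the barrier of 11.1 kcal/mol in electronic energy above the separated molecules at B3LYP-D3(BJ)/def2-SVP in the gas phase.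

Where does the step end? At the end of the path stands a reaction energy that comes to -55.9 kcal/mol in electronic energy between the minima at the two ends of the path at ωB97X-D/def2-SVP//B3LYP-D3(BJ)/def2-SVP in the gas phase. Oxidised sulfur needs a larger basis than def2-SVP. On the same geometries the more reliable ωB97M-V/def2-TZVP gives this step a barrier of 26.6 kcal/mol above the complex of the two partners and a reaction energy of -41.6 kcal/mol.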